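Put yourself in the forecaster's seat for this one. You get the two structures, the bonds that change, the level, the medium and what is being asked, and you get no number of the calculation at all. Here is what lay on the desk: `Clc1ccc(/[CH:2]=[S+:1]/[O-:5])cc1.CC(=O)[C:3]#[CH:8]>>CC(=O)[C:3]1=[CH:8][C@H:2](c2ccc(Cl)cc2)[S:1][O:5]1`. The step drawn here, read from left to right, is a 1,3-dipolar cycloaddition of a sulfine (a thiocarbonyl oxide) to an alkyne. Partner A is `[O-:5]/[S+:1]=[CH:2]/c1ccc(Cl)cc1`, which bears S1, C2 and O5, and partner B is `[CH:8]#[C:3]C(C)=O`, which bears C3 and C8.

Read the drawing with me. Which atoms become new neighbours? C2 of the sulfine is joined to C8, the terminal carbon of the alkyne, and O5 is joined to C3, the alkyne carbon that carries the acetyl group. Two bonds form, C2-C8 and O5-C3, and a ring of five atoms closes through S1, C2, C8, C3 and O5. C2-S1 drops to a single bond. C8-C3 is drawn triple on the left and double on the right. What the drawing leaves open is how high the barrier stands, how long the forming bonds are at the transition state, and where on the path that transition state lies.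

So what did the forecaster make of it? It reasoned that the sulfine carbon C2 should carry most of the nucleophilic character. It reasoned that the ketone should polarize the triple bond and make C8 the electrophilic site. From that pairing the forecaster expected C2-C8 to be well developed at the transition state. O5-C3 was expected to lag considerably, because the oxygen should be a poorer partner and the acetyl-bearing carbon should be slower to accept it. The forecaster argued that the strong match between sulfine carbon and alkyne terminus should keep the barrier down, and that a dipole of this kind should cost less to distort. The forecaster concluded that both forming bonds would still be long at the transition state, and that this transition state would sit early on the path.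

Now to the calculation, and to the saddle point itself. It has a single imaginary frequency of 410i cm-1, and the path has a single stage. What are the two forming distances there? The optimised structure has a C2-C8 distance of 2.08 Å at the transition state. The forecast of 2.20 Å for C2-C8 came out 0.12 Å too long, which counts as a hit. Turn to the oxygen end, where the saddle point has an O5-C3 distance of 2.30 Å. The forecast of 2.50 Å for O5-C3 came out 0.20 Å too long. Where are those bonds headed? The path ends with a C2-C8 distance of 1.51 Å at the product end of the path and an O5-C3 distance of 1.36 Å. Now the motion of the atoms: C2-C8 makes up 72% of the stretching of the two forming bonds in the imaginary mode, and O5-C3 makes up 28% of the stretching of the two forming bonds in the imaginary mode.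

What does it cost to bring the partners to that geometry? What follows is electronic energy at ωB97M-V/def2-TZVP on geometries from B3LYP-D3(BJ)/def2-SVP in the gas phase wherever nothing else is named, with each barrier counted from the separated molecules. The electronic distortion energy of partner B at B3LYP-D3(BJ)/def2-SVP in the gas phase, 8.7 kcal/mol, is smaller than that of partner A, 11.6 kcal/mol. Against that bill stands an electronic interaction energy of -14.6 kcal/mol between the two distorted partners at the transition state at B3LYP-D3(BJ)/def2-SVP in the gas phase. How high is the climb, then? Keeping the structures of the saddle point and of the minima on both sides as B3LYP-D3(BJ)/def2-SVP gave them, the barrier in electronic energy above the separated molecules in the gas phase is 5.6 kcal/mol at B3LYP-D3(BJ)/def2-SVP, 10.6 kcal/mol at M06-2X/6-311+G(d,p), 4.6 kcal/mol at PBE0-D3(BJ)/def2-SVP, 11.3 kcal/mol at PBE0-D3(BJ)/def2-TZVP and 15.3 kcal/mol at ωB97M-V/def2-TZVP. The blind forecast of 14.0 kcal/mol for the barrier in electronic energy above the separated molecules at ωB97M-V/def2-TZVP//B3LYP-D3(BJ)/def2-SVP in the gas phase came out 1.3 kcal/mol too low, which counts as a hit. And the whole step? It comes with a reaction energy of -55.7 kcal/mol in electronic energy between the separate, relaxed molecules of the two sides at ωB97M-V/def2-TZVP//B3LYP-D3(BJ)/def2-SVP in the gas phase.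

One question remains: where on the path does this saddle point lie? For that you need bond orders, and by bond order is meant the Wiberg bond order in the IAO basis, by charge the IAO charge, at B3LYP-D3(BJ)/def2-SVP. Looking at the saddle point, you find C2-C8 with a bond order of 0.41 at the transition state and O5-C3 with a bond order of 0.23. The bonds drawn in the partners stand at C2-S1 with a bond order of 1.24, C8-C3 with a bond order of 2.43 and O5-S1 with a bond order of 1.18. C2-C8 has covered 40% of the way to its product bond order, and O5-C3 has covered 21% of the way to its product bond order. C2-C8 is further along than O5-C3 at the transition state. The two forming bonds have made 31% of their change in bond order on average at the transition state, with a synchronicity of 0.69 at the transition state. The blind forecast that the transition state would be early holds: this is an early transition state.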